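Our forecaster has the structures on the board, the list of bonds that change, the level, the medium and the question; it has no number of the calculation. Let us write the step down: `N([C@@H]1c2c(CC1)cccc2)c1c(c(N[C@H]2[CH2:3][C@@H:8]([O:5][C:4](C)=[O:1])[C@@H](C2)COS(=O)(N)=O)ncn1)F>>[OH:1][C:4](=[O:5])C.O=S(N)(=O)OC[C@@H]1C[C@H]([CH:3]=[CH:8]1)Nc1ncnc(N[C@H]2CCc3ccccc23)c1F`. The reaction is a loss of acetic acid from an acetate.

We read the drawing together. The ring has five carbons, and it bears the acetate, an amino group and a methylene carrying the sulfamate. O5 joins C4 of the acetate to ring carbon C8, O1 is the carbonyl oxygen on C4, and H3 sits on C3, the ring neighbour of C8. Across the arrow O5-C8 breaks, C3-H3 breaks and O1-H3 forms. C8-C3 rises to a double bond, C4-O1 becomes single, and C4-O5 rises to a double bond.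

The forecaster pictured O1 reaching across to H3 in a single cyclic step in the gas phase with no outside acid or base to help. It reasoned that cleavage of O5-C8 should run ahead of the proton transfer. It expected positive charge on C8 and negative charge on the departing acetate. The forecaster thought a secondary carbon should stabilise that charge and lower the barrier somewhat. It judged that the five-membered ring should allow syn alignment at little cost. The forecaster argued that the nearby amino and sulfamate substituents should slightly disfavour positive charge at C8. It thought the amino substituent should also make H3 a little more acidic. It concluded that the barrier should be typical of secondary acetates. It expected O5-C8 to be well stretched at the transition state. It expected H3 to sit roughly central in its transfer with C3-H3 long but only partly broken.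

We turn to the calculation. Energies and geometries were computed with a neural network potential named OrbMol v2. The potential was trained to match ωB97M-V/def2-TZVPD. Each electronic energy carries a correction from a small network taught on like steps at the potential's target DFT level. The scale is gas-phase electronic energy, from the starting minimum.

The calculation finds a barrier that comes to 46.5 kcal/mol, and the blind forecast of 46.0 kcal/mol for the barrier ended up 0.5 kcal/mol too low. The step as a whole comes with a 10.9 kcal/mol reaction energy between the two end minima, where the products stay together as one complex. A single initial conformer underlies the barrier.

Bond orders are of Wiberg's kind, taken from GFN2-xTB. Around the acetate and the ring bond we write on the board a C4-O1 bond order of 1.40 at the transition state, a C4-O5 bond order of 1.50 and a C8-C3 bond order of 1.38.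

Now the new bond to H3. The optimised structure shows O1-H3 measuring 1.33 Å at the transition state and an O1-H3 bond order of 0.34. Beside these we write O1-H3 at 0.98 Å at the product end.

Our next line on the board is the carbon-oxygen bond on the ring, with an O5-C8 bond order of 0.29 at the saddle point. Its lengths stand as O5-C8 at 1.44 Å at the start of the path and O5-C8 at 2.05 Å at the transition state. The guess of 2.15 Å for O5-C8 turned out 0.10 Å too long.

That leaves the bond between H3 and the ring, with a C3-H3 bond order of 0.47. Here we have C3-H3 at 1.09 Å at the start of the path and C3-H3 at 1.29 Å at the saddle point. The forecast of 1.30 Å for C3-H3 was 0.01 Å too long. The electronic energies hold no zero-point energy, while a hydrogen moves in this step.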